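Which groups sit on the reacting atoms of `C[C:5]#[N+:2][CH-:6][C:4](C1OCCO1)=[CH2:9]>>C[C:5]1=[N:2][CH:6]=[C:4](C2OCCO2)[CH2:9]1`? Reading from the left, C5 carries a methyl group and is joined to N2 by a triple bond. N2 bears a formal positive charge and has C5 and C6 as its two neighbours. C6 carries one hydrogen and a formal negative charge. C4 carries a dioxolanyl group and is joined by a double bond to C9, a methylene end with two hydrogens. The dioxolanyl group is a saturated five-membered ring of three carbons and two oxygens. Its carbon between the two oxygens is the atom bonded to C4, which places both oxygens two bonds away from that reacting atom.

What does the product hold? The structure `C[C:5]1=[N:2][CH:6]=[C:4](C2OCCO2)[CH2:9]1` is a five-membered ring of four carbons and one nitrogen, and it carries no formal charge. Its ring atoms, in order, are C5, N2, C6, C4 and C9. The methyl group still stands on C5 and the dioxolanyl group still stands on C4. C6 keeps its one hydrogen and C9 keeps its two, so no hydrogen moves in this step.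

What kind of step links the two structures?

As drawn, from left to right, this step is a 1,5-electrocyclisation of a C-vinyl nitrile ylide.

Which bonds change? The reactant is an open chain of five atoms running from C5 through N2, C6 and C4 to C9, and the two ends of that chain become neighbours. C5-C9 forms, and this new bond closes the ring. No bond breaks. C6-C4 rises to a double bond. C4-C9 drops to a single bond. C5-N2 is drawn triple in the reactant and double in the product. C6-N2 is drawn single on both sides. In the product, C5 has three neighbours in the drawing: the methyl carbon, N2 and C9. C4 also has three: C6, C9 and the carbon of the dioxolanyl group.

How far has the new bond come at the saddle point, and where does this step stand among its like?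

At B3LYP-D3(BJ)/def2-SVP in the gas phase: electronic energies, counted from the minimum at the reactant end of the path; a bond's progress is the share made of its change in Wiberg bond order between the path's two ends. 12.8 kcal/mol up to the saddle point, -41.7 kcal/mol from end to end of the path. The saddle point in numbers: C5-C9 2.44 Å (bond order 0.32).

The forming bond has come 26% of its way at the saddle point; the 66 steps of its class computed alike show a median of 25%, eight of ten between 24% and 25%: this step lies at the upper edge of that span, within a point of its end. Of these steps the half with a reaction energy of -42.9 kcal/mol or under has its saddle points at a median of 24%, the other half at 25%: within a point of each other: in this class the two halves do not part; this step is of the less downhill half. Its class beside two others computed alike, in the order of their median reaction energies; each gives that median and the median of how far the bonds have come at the saddle points: this step's class, 66 steps: -42.9 kcal/mol, 25%; a six-electron ring closure of a dienylketene to a cyclohexa-2,4-dienone, 118 steps: -28.6 kcal/mol, 27%; a retro-Diels-Alder loss of carbon dioxide from the bicyclic adduct of a 2-pyrone and an alkene, 59 steps: -8.5 kcal/mol, 54%. Within one point of the median of this step's class: there lie eight of ten or more of its steps, and so much a next step of the class has to allow for. This step's reaction energy is better taken from ωB97M-V/def2-TZVP, which on the same geometries gives -50.8 kcal/mol. At ωB97M-V/def2-TZVP the median reaction energy for this step's class would be about -51 kcal/mol in place of -42.9 kcal/mol.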